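Two bonds must form and two must break in `[CH3:8][OH:5].C/[CH:9]=[N:7]/C>>[CH2:8]=[O:5].C[CH2:9][NH:7]C`: H8-C9 and H5-N7 are the new bonds, H8-C8 and O5-H5 the bonds that are lost. The alcohol `[CH3:8][OH:5]` supplies both hydrogens. H5 is bonded to O5, the oxygen of the hydroxyl group, and H8 is one of the three hydrogens on C8. The imine `C/[CH:9]=[N:7]/C` receives them. Its double bond joins C9 to N7; C9 carries a methyl group and one hydrogen, and N7 carries a methyl group and no hydrogen at all. Each hydrogen has its own destination: H5 passes from oxygen O5 to nitrogen N7, and H8 passes from carbon C8 to carbon C9. The two partners thus exchange nothing but hydrogens: no bond between a heavy atom of the alcohol and a heavy atom of the imine appears on either side of the arrow. Stripped of H5 and H8, the alcohol keeps C8 and O5 joined, and C8-O5 rises to a double bond: the product is formaldehyde, `[CH2:8]=[O:5]`. With both hydrogens delivered to the imine, C9-N7 drops to a single bond: the product is the secondary amine `C[CH2:9][NH:7]C`, in which C9 has become a methylene group bearing the former H8 and N7 bears the former H5. The alcohol is oxidised and the imine reduced in the same step, and the methyl groups on C9 and N7, like the two hydrogens left on C8, keep their bonds throughout.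

Energies are electronic, at B3LYP-D3(BJ)/def2-SVP; the barrier is counted from the complex of the two partners; each number in a solvent rests on single points at the gas-phase geometries and is set against the gas phase; 0.5 kcal/mol or less counts as about the same. Each of O5, C8, C9 and N7 has bonds that change in this step. For its saddle point the calculation gives a barrier of 33.4 kcal/mol in the gas phase. In the conductor-like model acetonitrile lowers the barrier by 1.2 kcal/mol and toluene lowers it by 0.6 kcal/mol. In SMD acetonitrile lowers the barrier by 1.5 kcal/mol and toluene lowers it by 0.6 kcal/mol. Which of the two continuum models is used, the conductor-like one or SMD, moves the barrier by no more than 0.5 kcal/mol for either solvent. The charges are IAO charges. The named atoms are H5 and H8, C8 and O5 of the alcohol, and C9 and N7 of the imine; at them H8-C9 and H5-N7 form, H8-C8 and O5-H5 break, C8-O5 rises to a double bond and C9-N7 drops to a single bond. The named atoms bear 0.24 e less charge, whatever its sign, at the transition state than at the reactant end of the path. Take 100 steps computed alike whose named atoms bear over 0.10 e less charge, signs aside, at the transition state: acetonitrile in the conductor-like model lowers the barrier in 30 of them, leaves it about the same in 35 and raises it in 35; this step is among the 30 with the lower barrier; in SMD acetonitrile lowers this step's barrier.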